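The starting structures are `[H]/[N:2]=[C:4](\[C:8]#[C:13][NH2:7])[CH:11]=C`, in the first reaction, and `N/[C:12](O)=[C:5](\N)[CH:14]=O`, in the second. The first molecule is an open chain of seven heavy atoms built around C4. C4 carries three groups: a double bond to the imine nitrogen N2, which holds one hydrogen; a vinyl group attached through C11, which ends in a terminal methylene; and an alkyne unit in which C8 is triple-bonded to C13. The outer alkyne carbon C13 bears the amino group N7, so the alkyne unit stands between the two nitrogens of the molecule. The second molecule is an open chain of seven heavy atoms too, with three carbons in a row. C12 bears an amino group and a hydroxyl group and is double-bonded to C5. C5 bears a further amino group and the aldehyde carbon C14. C14 holds a double bond to oxygen and the hydrogen H14. The products are `C=[CH:11][C:8]([C-:13]=[NH2+:7])=[C:4]=[NH:2]`, in the first reaction, and `N[C@@H:12](O)[C:5](N)=[C:14]=O`, in the second.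

In the first reaction the vinyl group changes its point of attachment. C4-C11 breaks and C11-C8 forms, which carries C11 and its methylene from C4 over to the neighbouring carbon C8. Inside the vinyl group the drawing stays as it was: C11 keeps its hydrogen and its double bond to the methylene. The alkyne unit does not survive: C8-C13 drops to a single bond, N7-C13 rises to a double bond and C4-C8 rises to a double bond. C4 now has two neighbours, C8 and N2, and is joined to each by a double bond, so C8, C4 and N2 stand in a row of cumulated double bonds that the starting structure lacks. C8 has gone from two neighbours to three: C4, C11 and C13. C13 has two neighbours, C8 and N7, and the product drawing gives it a formal negative charge, with a formal positive charge on N7, which keeps both of its hydrogens. The starting structure carries no formal charges. At the transition state three of the six named atoms, C4, C8 and C11, form a ring, and N7-C13 lies outside it.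

In the second reaction a hydrogen changes its place, and the heavy atoms stay joined to the same partners. C14-H14 breaks and C12-H14 forms, which carries H14 from one end of the three-carbon row to the other, past C5. C5-C14 rises to a double bond and C12-C5 drops to a single bond, so the carbon-carbon double bond of the starting structure has moved along the row by one position. C14 keeps its double bond to oxygen and has two neighbours left, C5 and that oxygen, so C5, C14 and the oxygen stand in a row of cumulated double bonds: the aldehyde has become a ketene. C12 has gone from three neighbours to four, namely its amino group, its hydroxyl group, the former H14 and C5. These four differ from one another, and the product drawing gives C12 a defined configuration, a stereocentre that the starting structure lacks. Both amino groups and the hydroxyl group come through as drawn, and neither side carries a formal charge. At the transition state the reacting atoms C12, C5, C14 and H14 form a ring of four atoms.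

Each reaction rearranges one chain of seven heavy atoms and keeps every atom it starts with. Each starts at a carbon with three neighbours, loses one of these neighbours from it, and ends with that carbon between two double bonds. They part in the atom that travels: the vinyl carbon with its methylene in the first reaction, a lone hydrogen in the second. The travelling atom crosses to the next carbon in the first reaction and passes one carbon to reach the one beyond in the second. The first molecule holds a triple bond and no oxygen, the second two oxygens and no triple bond; formal charges and a stereocentre each appear in one product alone. One contrast among several lies at the ends of the bonds that form and break: one or more of the bonds that form or break in the second reaction end at a hydrogen atom, in the first reaction none does; both start from one molecule and end as one; the two are paired because their electronic barriers lie within 5.0 kcal/mol, their heavy atoms within three, they share no molecule and are not of one class.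

The structure of the first reaction carries six bonds to hydrogen: one on N2, two on N7 and three on the vinyl group, and each stays on its atom. The structure of the second reaction also carries six: four on its two amino groups, one on the hydroxyl oxygen and H14 on C14, and H14 alone changes its atom.

The level is ωB97M-V/def2-TZVP on geometries from B3LYP-D3(BJ)/def2-SVP in the gas phase throughout; each barrier is counted from the minimum at the reactant end of the path. Zero-point and thermal terms come from a frequency calculation at B3LYP-D3(BJ)/def2-SVP, at 298.15 K. The barrier of the first reaction, kind by kind, in kcal/mol: 60.7 (electronic energy), 58.3 (with zero-point energy), 57.8 (enthalpy), 58.9 (free energy, harmonic, 1 atm), 58.9 (free energy, low modes after Grimme, 1 M). The barrier of the second reaction, kind by kind, in kcal/mol: 60.7 (electronic energy), 57.1 (with zero-point energy), 57.0 (enthalpy), 57.2 (free energy, harmonic, 1 atm), 57.2 (free energy, low modes after Grimme, 1 M). A move of the standard state from 1 atm to 1 M changes neither free-energy barrier: one species goes in and one saddle point comes out in each reaction. What is left of the last step once the standard state is set aside, 0.0 in the first reaction and 0.0 kcal/mol in the second, is the low modes' treatment after Grimme.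

The two barriers, within 1.0 kcal/mol of each other in electronic energy, lie 1.7 kcal/mol apart in free energy (low modes after Grimme, 1 M), the first reaction's the higher. Zero-point energy changes the first reaction's barrier less the second's by +1.2, the step to enthalpy by -0.4, the step to free energy by +0.9 and the last step by 0.0 kcal/mol: +1.7 kcal/mol in all, from 0.0 kcal/mol in electronic energy to +1.7 kcal/mol in free energy (low modes after Grimme, 1 M); a plus raises the first reaction's barrier against the second's. Of the four steps zero-point energy moves the gap most; in 74 of every 100 pairs of this kind (a hydrogen at the changing bonds in one reaction alone; both from one molecule to one) drawn as this one is, computed alike, in which one step leads at all, the same step leads. Adding zero-point energy moves the second reaction's barrier by -3.6 and the first reaction's by -2.4 kcal/mol: the second reaction's step is the lower by 1.2 kcal/mol.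

C14-H14 is the bond that ties H14 to the aldehyde carbon at the end of the three-carbon row in the second reaction. Above 2,500 cm-1 the first reaction has six modes in the reactant and six at the saddle point, the second six and five; in both the first count equals the number of bonds to hydrogen atoms; C14-H14, the one bond to hydrogen that breaks in the second reaction, stands beside one such mode that is missing at its saddle point; the first reaction has no bond to hydrogen that breaks and keeps every such mode. For the two molecules as drawn, split between their bonds to hydrogen and everything else, the modes above 2,500 cm-1 move the first reaction's barrier by -0.4 and the second's by -3.7 kcal/mol: the second reaction's part is the lower by 3.3 kcal/mol; all other modes together move the first's by -2.0 and the second's by +0.1 kcal/mol. In the present pair the hydrogen that moves belongs to the second reaction: the zero-point step is the lower where a hydrogen is among the atoms whose bonds form or break, as in 79 of 100 pairs of this kind; here every pair of the kind is counted, whichever step leads, and only the two zero-point steps are compared. Stretches of bonds to hydrogen make up the modes above 2,500 cm-1; the second reaction's saddle point has one such stretch fewer than the reactant, that of the bond to hydrogen that breaks, and that stretch's zero-point energy comes off the barrier; of the 3.3 kcal/mol that the modes above 2,500 cm-1 put between the two zero-point steps, all other modes together take back 2.1 kcal/mol.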